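Note to self, silyl group on an amide. Groups on the reacting atoms, as drawn in `C[C:8](=[O:3])[N:7](C)[SiH2:4]c1cccc(C#N)c1>>C/[C:8]([O:3][SiH2:4]c1cccc(C#N)c1)=[N:7]\C`: Si4 carries two hydrogens and a phenyl ring, N7 carries a methyl group, and C8 carries another methyl group. The step drawn here, read from left to right, is a 1,3-shift of a silyl group from nitrogen to oxygen. The left side is a neutral amide of acetic acid with a silyl group on its nitrogen: N7 is bonded to Si4, to C8 and to its methyl group, and C8 is double-bonded to O3. The phenyl ring has a cyano group meta to the ring carbon that holds silicon. The right side, `C/[N:7]=[C:8](\C)[O:3][SiH2:4]c1cccc(C#N)c1`, is a neutral silyl imidate, an isomer of the left side: O3 links C8 and Si4, and N7 has two neighbours, C8 and its methyl group. The new bond is Si4-O3. Si4-N7 is lost. N7-C8 rises to a double bond. C8-O3 drops to a single bond. Across that new double bond, the drawing puts the two methyl groups on the same side, with O3 opposite the methyl group on N7. The geometries come from B3LYP-D3(BJ)/def2-SVP and stay the same at both levels; by reaction energy is meant the difference between the reactant and the product, each at its lowest located minimum; the comparison is of electronic energies in the gas phase. The reaction energy of this step is 4.9 kcal/mol at B3LYP/def2-SVP, 5.9 kcal/mol at B3LYP-D3(BJ)/def2-SVP: the reaction energy shifts by +1.0 kcal/mol. Over 201 counted steps of this class, the same change of level shifts the reaction energy by +1.9 kcal/mol in the median, by +1.0 kcal/mol to +3.6 kcal/mol in eight of ten; among those counted, this step lies at the lower end of that span. As to a further step of the class, the class's rule gives that step's reaction energy at B3LYP-D3(BJ)/def2-SVP as the one at B3LYP/def2-SVP plus 1.9 kcal/mol, with a margin of 1.7 kcal/mol, that span's farthest reach from its median; such a margin covers the move from one level to the other and says nothing of the error left at the second; in this class the margin exceeds half of the median shift (1.7 kcal/mol against 1.9 kcal/mol): eight of ten counted steps shift the same way, by anything from +1.0 kcal/mol to +3.6 kcal/mol, so the rule gives the direction rather than the size. Applied to this step, the rule turns 4.9 kcal/mol into 6.8 kcal/mol (plus 1.9 kcal/mol); the value computed at B3LYP-D3(BJ)/def2-SVP is 5.9 kcal/mol, 0.9 kcal/mol away, inside the margin; if the 1.9 kcal/mol is left out, the gap comes to 1.0 kcal/mol.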